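Start with the groups on the reacting atoms in `O=[C:8]1[CH2:3][C@H:4](C2CCC2)[CH2:5]1>>O=[C:8]=[CH2:3].C1CC([CH:4]=[CH2:5])C1`, which you can read straight off the drawing: what sits where? C8 carries the carbonyl oxygen, C4 carries a hydrogen and a cyclobutyl group, and C3 and C5 are methylene carbons. As drawn, from left to right, this step is a [2+2] cycloreversion of a cyclobutanone to a ketene and an alkene. What do you have on the left? One molecule, the cyclobutanone `O=[C:8]1[CH2:3][CH:4](C2CCC2)[CH2:5]1`, whose ring runs through C8, C3, C4 and C5. And on the right? Two molecules: the ketene `[CH2:3]=[C:8]=O`, built from C8 and C3, and the alkene `[CH2:5]=[CH:4]C1CCC1`, built from C4 and C5. Which bonds are gone? C3-C4 and C5-C8 break. Which are new? You will find no bond between atoms that were apart on the left. Instead, C3-C8 rises to a double bond, and C4-C5 rises to a double bond.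

The energies are electronic, in the gas phase; both levels are run on one set of geometries, from B3LYP-D3(BJ)/def2-SVP; each reaction energy is taken between the separate, relaxed molecules of the two sides. The reaction energy of this step is 24.4 kcal/mol at M06-2X/def2-TZVP, 26.8 kcal/mol at ωB97M-V/def2-TZVP: a shift of +2.4 kcal/mol. Over 53 counted steps of this class, shifts run from +2.0 kcal/mol to +2.7 kcal/mol in eight cases of ten, with a median of +2.3 kcal/mol; this step, one of those counted, lies inside that span. Given a further step of the class, the reaction energy at ωB97M-V/def2-TZVP is estimated as the one at M06-2X/def2-TZVP plus 2.3 kcal/mol; 0.4 kcal/mol is the margin, as far as that span reaches from the median; it is the shift's spread that the margin measures: how near either level comes to the true value is another matter. On this step: 24.4 kcal/mol plus 2.3 kcal/mol gives 26.7 kcal/mol; the calculation at ωB97M-V/def2-TZVP has 26.8 kcal/mol, a gap of 0.1 kcal/mol, inside the margin.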